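How high is the barrier to turning the amide bond in this molecule? The drawing sets out the case.

`c1ccc([c:2](c1C)[NH:4][C:1]([C:6]1[C@H](C(C#N)=C(SCC(Nc2nc3c(s2)cccc3)=O)N[C:3]=1C)c1occc1)=[O:5])C`

The moving part is C1-N4. C1 carries O5 and is tied through C6-C1 to a six-membered ring holding one nitrogen. Within that ring, C6 has a double bond to C3, which bears a methyl group, and on its other side C6 meets the ring carbon that bears a furan ring. Beyond that carbon the ring carries a nitrile group and a sulfur atom, whose chain runs through a second amide to a benzothiazole. N4 carries H4 and the phenyl carbon C2, and the phenyl ring has a methyl group on each carbon beside C2. The motion is a rotation about the bond from carbon to nitrogen of an N-aryl amide. H4 and C2 trade places: H4 is on the side of O5 before the turn, C2 after the turn. Both geometries and energies stem from OrbMol v2, which is a neural network potential.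

A forecaster studied the drawing alone. The forecaster read the start as the less usual form of a secondary amide, with the dimethylphenyl ring opposite O5 and facing the crowded ring carbon C6, and the end as the ordinary form, where the small hydrogen faced the methyl on C3 and the furan-bearing carbon and perhaps touched the furan oxygen weakly. On that reading the end had to lie lower, by a little more than in a simple anilide, though some stacking of the aryl ring against the heterocycle in the start was taken to offset part of the gain. For the barrier the forecaster began from an ordinary amide value and cut it down: the start already sat raised, the lone pair on N4 was partly shared with the aryl ring even with the ortho methyls turning it away, and the ring nitrogen pushed electrons through the double bond between C3 and C6 into the carbonyl, weakening its demand on N4. Part of the strain in the start was also thought to ease at the saddle. There, the forecaster reasoned, the lone pair left conjugation, C1-N4 stretched toward a single bond and N4 became pyramidal.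

The measure is gas-phase electronic energy, from the first minimum, if nothing else is said. The computation shows a barrier of 13.5 kcal/mol in electronic energy, alongside a barrier of 15.2 kcal/mol in free energy at 298 K, low modes treated after Grimme. A single initial conformer stands behind the barrier. It also gives a barrier of 15.4 kcal/mol in electronic energy for the way back. The end lies 1.9 kcal/mol below the start in electronic energy, and the free energy of the step at 298 K comes to -0.9 kcal/mol.

The geometry along the path comes next. The dihedral angle O5-C1-N4-H4 passes from about 5° before the turn to 54° in the transition structure and to about 160° after the turn. At the saddle point the dihedral angle O5-C1-N4-C2 comes to -73°; it is about -165° before the turn and about 5° after the turn. At the transition state both groups on N4 lean toward O5, one on each face of the carbonyl plane. At the transition state C1-N4 reads 1.45 Å; it is 1.37 Å before the turn and 1.38 Å after the turn. C1-O5 is 1.22 Å before the turn, 1.21 Å at the saddle and 1.22 Å after the turn. The sum of the three bond angles at N4 goes from 360° before the turn to about 340° in the transition state and to 355° after the turn. Only one of the two ways over the top was followed. The departure from flat about C6-C1 goes from about 40° before the turn to about 0° at the saddle point and to about 25° after the turn, and a turn about C6-C1 comes with the motion. N4-C2 turns as well on the way. The potential was built to copy ωB97M-V with def2-TZVPD.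

The forecast can now be set beside these results. For the barrier in electronic energy the guess, 13.5 kcal/mol, equals what was computed. On end minus start in electronic energy the forecaster offered -3.5 kcal/mol, which is 1.6 kcal/mol too low. For the axis at the transition state the forecast came to 1.44 Å, 0.01 Å too short.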